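Notes to self on what "the barrier" means for this step, `C[C:4]([O:8][CH2:3][CH:5]=[CH2:9])=[CH2:1]>>C[C:4](=[O:8])[CH2:1][CH2:9][CH:5]=[CH2:3]`.

Start with the groups. In `C[C:4]([O:8][CH2:3][CH:5]=[CH2:9])=[CH2:1]` the oxygen O8 links two pieces. On one side it is bonded to C4, which carries a methyl group and a double bond to the methylene C1. On the other side it is bonded to the methylene C3, which is joined to C5, and C5 has a double bond to the terminal methylene C9. Counting C1, C4, O8, C3, C5, C9 gives six atoms in a row, so joining the two ends closes a ring of six reacting atoms; the transition state has the chair shape.

What must change to reach `C[C:4](=[O:8])[CH2:1][CH2:9][CH:5]=[CH2:3]`? C1-C9 forms and O8-C3 breaks. C4-O8 rises to a double bond, and so does C3-C5. C1-C4 drops to a single bond, and so does C5-C9. The methyl group stays on C4 and ends up next to the new carbonyl group.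

Questions to carry along: how high is the climb to this saddle point, from which starting point is it counted, and how does the number move with the level and the medium?

Convention for these notes: unless something else is named, an energy here is an electronic energy at ωB97M-V/def2-TZVP on geometries from B3LYP-D3(BJ)/def2-SVP in the gas phase, and a barrier is counted from the reactant at its lowest located minimum.

With that convention the calculation gives a 32.5 kcal/mol barrier in electronic energy above the reactant at its lowest located minimum at ωB97M-V/def2-TZVP//B3LYP-D3(BJ)/def2-SVP in the gas phase.

There is one molecule here, yet there are two starting points. Counting along the path itself, the calculation gives a 28.4 kcal/mol barrier in electronic energy above the minimum at the reactant end of the path at ωB97M-V/def2-TZVP//B3LYP-D3(BJ)/def2-SVP in the gas phase.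

Now the level, with the geometry kept as it is. According to the calculations, the same saddle point gives a barrier in electronic energy above the reactant at its lowest located minimum in the gas phase of 27.9 kcal/mol at B3LYP-D3(BJ)/def2-SVP, 26.4 kcal/mol at B3LYP-D3(BJ)/def2-TZVP, 34.5 kcal/mol at ωB97M-V/def2-SVP and 32.5 kcal/mol at ωB97M-V/def2-TZVP.

Against the geometry's own level there are two shifts to note. For the basis set, the calculation finds that going from B3LYP-D3(BJ)/def2-SVP to B3LYP-D3(BJ)/def2-TZVP//B3LYP-D3(BJ)/def2-SVP, in electronic energy in the gas phase, lowers the barrier by 1.5 kcal/mol. For the functional, it finds that going from B3LYP-D3(BJ)/def2-SVP to ωB97M-V/def2-SVP//B3LYP-D3(BJ)/def2-SVP, in electronic energy in the gas phase, raises the barrier by 6.5 kcal/mol.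

The medium comes at the end. For toluene the calculation finds that going from the gas phase to a conductor-like polarizable continuum model of toluene at B3LYP-D3(BJ)/def2-SVP, in electronic energy, moves the barrier by 0.8 kcal/mol, which counts as about the same. For acetonitrile it finds that going from the gas phase to a conductor-like polarizable continuum model of acetonitrile at B3LYP-D3(BJ)/def2-SVP, in electronic energy, lowers the barrier by 1.5 kcal/mol.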